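`CC(=O)c1ccc([SiH2:2][C:1](C)=[O:6])cc1`

At the silicon atom Si2 in `CC(=O)c1ccc([SiH2:2][C:1](C)=[O:6])cc1>>CC(=O)c1ccc([SiH2:2][O:6][C:1]C)cc1` sit two hydrogens, a benzene ring and the carbonyl carbon C1, which bears a methyl group and a double bond to O6. The step drawn here, read from left to right, is a 1,2-shift of silicon from carbon to oxygen in an acylsilane. The molecule on the left is a silane with two acetyl groups: one is bound through C1 to Si2, and the other stands on the ring carbon para to Si2. The molecule on the right is an isomer of it, in which O6 bridges Si2 and C1. The Si2-O6 bond is new on the product side, and the Si2-C1 bond is gone. C1-O6 drops to a single bond. Two carbon-oxygen double bonds stand on the left side and one on the right. O6 carries two single bonds in the product, one to Si2 and one to C1. C1 has two bonded neighbours there, O6 and the methyl carbon, and no hydrogen: as drawn, it is a carbene centre. Among the four neighbours of Si2, O6 takes the place of C1. The energies are electronic, in the gas phase; the two levels differ in how the energy is computed, not in the structures: the geometries are those of B3LYP-D3(BJ)/def2-SVP; by reaction energy is meant the difference between the reactant and the product, each at its lowest located minimum. From M06-2X/def2-TZVP to ωB97M-V/def2-TZVP this step's reaction energy goes from 25.8 kcal/mol to 26.3 kcal/mol; that is a shift of +0.5 kcal/mol. In this class, with 105 steps counted, the median shift is +0.6 kcal/mol and eight of ten fall between +0.3 kcal/mol and +0.8 kcal/mol; this step, one of those counted, lies inside that span. For a further step of this class, add 0.6 kcal/mol to its reaction energy at M06-2X/def2-TZVP to estimate the one at ωB97M-V/def2-TZVP, allowing 0.3 kcal/mol, that span's farthest reach from its median; it is the shift's spread that the margin measures: how near either level comes to the true value is another matter. This step by the rule: 25.8 kcal/mol plus 0.6 kcal/mol comes to 26.4 kcal/mol, where ωB97M-V/def2-TZVP gives 26.3 kcal/mol, 0.1 kcal/mol away, inside the margin.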